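`C[C@@H:8]1[C:7](=O)[CH:9]=[C:1]1c1ccoc1`

How far does the C7-C8 bond stretch at the top of this step, and what does the climb cost? The step as drawn runs `C[C@@H:8]1[C:7](=O)[CH:9]=[C:1]1c1ccoc1>>C/[CH:8]=[C:1](/c1ccoc1)[CH:9]=[C:7]=O`. As drawn, from left to right, this step is an electrocyclic ring opening of a cyclobutenone to a vinylketene.

Start with what the drawing settles. The reactant holds a four-membered ring. Its members are C1, C9, C7 and C8. C7 carries the carbonyl oxygen, C8 carries a methyl group and a hydrogen, C1 carries a furan ring, and C9 carries a hydrogen. Comparing the two sides, one bond breaks: C7-C8. The drawing also rearranges the double bonds: C9-C1 drops to a single bond, C7-C9 rises to a double bond, and C1-C8 rises to a double bond.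

That leaves what a drawing cannot tell. What length does the breaking bond reach at the saddle point? How do C7-C9, C1-C8 and C9-C1 stand at that moment? Does charge gather at either end of the breaking bond? Is there a stop along the way?

Take the length first. In the calculation this bond spans a C7-C8 distance of 1.57 Å at the reactant end of the path and a C7-C8 distance of 2.12 Å at the transition state. A distance leaves open how much bond remains. By bond order is meant the Wiberg bond order in the IAO basis, by charge the IAO charge, at B3LYP-D3(BJ)/def2-SVP. The stretched link shows a C7-C8 bond order of 0.41 at the transition state, and C7-C8 stands at 58% of its change in bond order. And the other three bonds named above? They stand at a C7-C9 bond order of 1.37, a C1-C8 bond order of 1.29 and a C9-C1 bond order of 1.32. Where between the two ends does that put the structure? This is a central transition state. Is there a stop along the way? The path runs in one stage.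

The charges need checking atom by atom, each against its own start. The carbonyl carbon has a charge of 0.37 e on C7 at the reactant end of the path and a charge of 0.39 e on C7 at the transition state. At the other end of the breaking bond, the computed values are a charge of -0.15 e on C8 at the reactant end of the path and a charge of -0.21 e on C8 at the transition state.

Now the price of reaching that structure. The level here is ωB97M-V/def2-TZVP//B3LYP-D3(BJ)/def2-SVP in the gas phase and the kind of energy free energy (low modes after Grimme, 1 atm), save where another is named; a barrier is measured from the minimum at the reactant end of the path. The climb to the saddle point comes out as a barrier of 29.5 kcal/mol in free energy (low modes after Grimme, 1 atm) above the minimum at the reactant end of the path at ωB97M-V/def2-TZVP//B3LYP-D3(BJ)/def2-SVP in the gas phase. One question remains: where does the step end, measured against its start? The open chain closes the step with a reaction energy in free energy (low modes after Grimme, 1 atm) between the minima at the two ends of the path at ωB97M-V/def2-TZVP//B3LYP-D3(BJ)/def2-SVP in the gas phase that comes to -0.4 kcal/mol.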